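For the step `Clc1ccccc1[C:3]#[N+:7][O-:4].CO[C:8]#[CH:9]>>CO[c:8]1[c:3](-c2ccccc2Cl)[n:7][o:4][cH:9]1`, which bonds are new on the product side, which are gone, and what sits at the reacting atoms?

In `[O-:4][N+:7]#[C:3]c1ccccc1Cl`, C3 carries a phenyl ring, and that ring bears chlorine on the carbon next to the one bonded to C3. N7 holds a formal positive charge and O4 a formal negative charge. In `[CH:9]#[C:8]OC`, C8 carries a methoxy group through its oxygen, and C9 carries a hydrogen. The two ends of this triple bond are therefore different.

As drawn, from left to right, this step is a 1,3-dipolar cycloaddition of a nitrile oxide to an alkyne.

The product `CO[c:8]1[cH:9][o:4][n:7][c:3]1-c1ccccc1Cl` is one uncharged molecule built on a five-membered ring of three carbons, one nitrogen and one oxygen. Two bonds form. C3-C8 joins the carbon bearing the phenyl ring to the carbon bearing the methoxy group, and O4-C9 joins the oxygen to the carbon bearing the hydrogen. With these two new bonds the ring closes, and it runs C3, N7, O4, C9, C8. Gone from the drawing are two triple bonds: C3-N7 of the nitrile oxide and C8-C9 of the alkyne, each written as a double bond when the ring is drawn with alternating bonds. The formal charges on N7 and O4 are gone as well. The methoxy group and the chlorinated phenyl ring stand on adjacent ring carbons of the product.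

A reaction energy here is the product side's energy less the reactant side's, taken between the separate, relaxed molecules of the two sides; the class is one in which two molecules become one; geometries, harmonic frequencies and energies are all computed at B3LYP-D3(BJ)/def2-SVP in the gas phase; free energies are for ideal gases at 298.15 K, each species at 1 atm. The correction of this step is +18.8 kcal/mol: its reaction energy is -81.9 kcal/mol in electronic energy and -63.1 kcal/mol in free energy. +15.5 kcal/mol is the entropy term by itself: two freely moving molecules have become one, which trades translation and rotation for vibration; beside the entropy term stands +3.3 kcal/mol of zero-point energy and thermal enthalpy. Taking every class together, over 22,021 computed steps in which two molecules become one, none larger than 28 non-hydrogen atoms, +18.1 kcal/mol is the median correction, and from +16.1 kcal/mol to +19.7 kcal/mol lie four in five; for a step whose class is not counted, that gives: electronic reaction energy plus 18.1 kcal/mol, margin 2.0 kcal/mol. That count is mostly of cycloadditions, though, and a whole class of any kind can lie outside its margin, often at about 15 kcal/mol. Set apart as this class, 231 counted steps show a median correction of +18.6 kcal/mol, with +17.1 kcal/mol to +20.4 kcal/mol for four in five; the step told here stands inside that range. For a further step of the class: add 18.6 kcal/mol to its electronic reaction energy to obtain the one in free energy; margin 1.8 kcal/mol, as far as that range reaches from the median; it is the correction's spread that the margin measures: how accurate the reaction energy is at this level is another matter. On this step, by the count of molecules alone, -81.9 kcal/mol plus 18.1 kcal/mol gives -63.8 kcal/mol, 0.7 kcal/mol from the computed -63.1 kcal/mol: inside the count's margin of 2.0 kcal/mol. By the class's median, -81.9 kcal/mol plus 18.6 kcal/mol, the estimate for this step is -63.3 kcal/mol: a gap of 0.2 kcal/mol to the computed -63.1 kcal/mol, inside the class's margin of 1.8 kcal/mol; here the class's rule comes nearer.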